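`COB(OC)[C@@H]1C[C@:3]2(C)[N:7]=[CH:4][C@H:6]1[N:2]=[N:9]2`

C3 carries a methyl group and sits at a bridgehead, bonded to N7, N9 and a ring methylene. C6, the other bridgehead, carries one hydrogen and is bonded to C4, N2 and a ring carbon. That ring carbon bears the dimethoxyboryl group. The reaction as drawn: `COB(OC)[C@@H]1C[C@:3]2(C)[N:7]=[CH:4][C@H:6]1[N:2]=[N:9]2>>COB(OC)[C@@H]1C[C:3](C)=[N:7][CH:4]=[CH:6]1.[N:2]#[N:9]`. As drawn, from left to right, this step is a retro-Diels-Alder loss of dinitrogen from the bicyclic adduct of an azine and an alkene.

Reading the two sides: C3-N9 and N2-C6 break, and N2 and N9 leave as dinitrogen. C3-N7 rises to a double bond, C6-C4 rises to a double bond, and C4-N7 drops to a single bond. The ring left behind has six atoms.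

From these structures the forecaster expected a step driven downhill by the new triple bond. It reasoned that two weak carbon-nitrogen bonds would be traded for that triple bond. It thought the product ring would also gain a conjugated imine and alkene. The forecaster reasoned that loss of the bicyclic frame would add further driving force. For the barrier, the forecaster expected the saddle point to enjoy part of the stabilisation of the forming triple bond already. The methyl group on C3 should help by stabilising partial positive character at that carbon. The boron group was thought to be too remote to matter.

Time to look at the climb. For what comes next, unless something else is named, an energy here is an electronic energy at ωB97M-V/def2-TZVP on geometries from B3LYP-D3(BJ)/def2-SVP in the gas phase and a barrier is counted from the reactant at its lowest located minimum. The calculation gives this step a barrier that comes to 11.8 kcal/mol in electronic energy above the reactant at its lowest located minimum at ωB97M-V/def2-TZVP//B3LYP-D3(BJ)/def2-SVP in the gas phase. The blind forecast of 22.0 kcal/mol for the barrier in electronic energy above the reactant at its lowest located minimum at ωB97M-V/def2-TZVP//B3LYP-D3(BJ)/def2-SVP in the gas phase lies 10.2 kcal/mol over the calculated value.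

Now swap the method: the barrier in electronic energy above the reactant at its lowest located minimum in the gas phase, always with the saddle point and the minima on both sides as optimised at B3LYP-D3(BJ)/def2-SVP, comes to 7.8 kcal/mol at B3LYP-D3(BJ)/def2-SVP, 7.7 kcal/mol at B3LYP-D3(BJ)/6-31G(d), 10.9 kcal/mol at M06-2X/6-311+G(d,p), 10.5 kcal/mol at M06-2X/def2-TZVP and 11.8 kcal/mol at ωB97M-V/def2-TZVP. Next, the shifts, one method at a time. With the functional kept, from B3LYP-D3(BJ)/def2-SVP to B3LYP-D3(BJ)/6-31G(d)//B3LYP-D3(BJ)/def2-SVP the barrier, counted from the reactant at its lowest located minimum, moves by 0.1 kcal/mol: the two values count as about the same; both barriers are in electronic energy in the gas phase. With the functional changed as well, from B3LYP-D3(BJ)/def2-SVP to M06-2X/6-311+G(d,p)//B3LYP-D3(BJ)/def2-SVP the barrier, counted from the reactant at its lowest located minimum, rises by 3.1 kcal/mol; both barriers are in electronic energy in the gas phase. Third, from B3LYP-D3(BJ)/def2-SVP to M06-2X/def2-TZVP//B3LYP-D3(BJ)/def2-SVP the barrier, counted from the reactant at its lowest located minimum, rises by 2.7 kcal/mol; both barriers are in electronic energy in the gas phase.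

Continuum media come at the end of this list. Going from the gas phase to a conductor-like polarizable continuum model of toluene at B3LYP-D3(BJ)/def2-SVP, in electronic energy, moves the barrier, counted from the reactant at its lowest located minimum, by 0.9 kcal/mol: the two values count as about the same. In the second solvent, going from the gas phase to a conductor-like polarizable continuum model of acetonitrile at B3LYP-D3(BJ)/def2-SVP, in electronic energy, raises the barrier, counted from the reactant at its lowest located minimum, by 1.6 kcal/mol. With the other model of that solvent, going from the gas phase to the SMD (solvation model based on density) continuum model of acetonitrile at B3LYP-D3(BJ)/def2-SVP, in electronic energy, raises the barrier, counted from the reactant at its lowest located minimum, by 2.0 kcal/mol.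

Now where the step leads. The step has a reaction energy of -34.2 kcal/mol in electronic energy between the minima at the two ends of the path at B3LYP-D3(BJ)/def2-SVP in the gas phase. It also has a reaction energy of -36.1 kcal/mol in electronic energy between the minima at the two ends of the path at ωB97M-V/def2-TZVP//B3LYP-D3(BJ)/def2-SVP in the gas phase. The calculation adds a reaction energy of -34.2 kcal/mol in electronic energy between the separate, relaxed molecules of the two sides at ωB97M-V/def2-TZVP//B3LYP-D3(BJ)/def2-SVP in the gas phase. The blind forecast of -45.0 kcal/mol for the reaction energy in electronic energy between the separate, relaxed molecules of the two sides at ωB97M-V/def2-TZVP//B3LYP-D3(BJ)/def2-SVP in the gas phase lies 10.8 kcal/mol under the calculated value.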